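Which bonds change when this ring gives up its sulfur dioxide, and how large is the barrier for it?

Look at the groups on the reacting atoms in the drawing: `COc1cccc([C@@:7]2(C)[CH:4]=[CH:1][CH2:8][S:9]2(=O)=O)c1>>COc1cccc(/[C:7](C)=[CH:4]/[CH:1]=[CH2:8])c1.O=[S:9]=O`. As drawn, from left to right, this step is a cheletropic loss of sulfur dioxide from a 3-sulfolene to a diene.

C7 carries a methyl group and a benzene ring, and that benzene ring has a methoxy group meta to C7. S9 and C4 are the other two partners of C7, which is a stereocentre as drawn. C8 is a methylene group bonded to S9 and to C1. C4 and C1 each bear one hydrogen and share the double bond of the reactant's ring. S9 carries two oxo oxygens, and it completes a five-membered ring of C7, C4, C1, C8 and S9.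

Two bonds break in this step, C7-S9 and C8-S9, and S9 leaves with both its oxygens as a molecule of sulfur dioxide. C7, C4, C1 and C8 open up into a chain of four carbons. C7-C4 rises to a double bond. C1-C8 rises to a double bond. C4-C1 drops to a single bond. In the diene, C8 is a methylene end. The C7-C4 double bond is drawn with the benzene ring trans to C1 and the methyl group cis to C1. C7 now has three partners and is no stereocentre.

A solvent model enters by single points alone, on the geometries optimised in the gas phase; every barrier here is an electronic energy at B3LYP-D3(BJ)/def2-SVP; a barrier is counted from the reactant at its lowest located minimum. From the gas phase to a conductor-like polarizable continuum model of toluene this step's barrier goes from 20.2 kcal/mol to 20.9 kcal/mol: the change of medium shifts the barrier by +0.7 kcal/mol. In the class as counted, 494 steps, a median shift of +0.7 kcal/mol is found, and a span of +0.1 kcal/mol to +1.2 kcal/mol for eight of ten; this step belongs to those counted and lies within that span. Where a further step of this class comes in, its barrier in the gas phase plus 0.7 kcal/mol stands for the one in the conductor-like model of toluene; the margin that goes with the estimate is 0.6 kcal/mol (so far does the span reach from its median); the margin tells how well the one medium's barrier can stand in for the other's, nothing on the continuum model's accuracy; more than half of the median shift is margin here (0.6 kcal/mol of 0.7 kcal/mol): the direction carries to a further step, the size much less so. Put to this step, the rule gives 20.2 kcal/mol plus 0.7 kcal/mol, or 20.9 kcal/mol: to the tenth the barrier computed in the conductor-like model of toluene; with nothing added the gap would be 0.7 kcal/mol. On the same geometries the more reliable ωB97M-V/def2-TZVP gives this step a gas-phase barrier of 33.7 kcal/mol.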